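Problem. Take `CO[C:8]1([OH:1])O[CH2:4]1.[O:3]=[CH2:9]>>CO[C:8](O[CH2:4][CH2:9][OH:3])=[O:1]`. How high is the barrier, and how do the two bonds to the hydrogen H1, O1-H1 and O3-H1, compare in how far along each is at the transition state? Use this convention. Bond orders (Wiberg, IAO basis) and IAO charges are ours, at B3LYP-D3(BJ)/def2-SVP on the geometries of the RGD1 data set. The saddle point and the energies are that set's own: electronic energies at B3LYP-D3/TZVP in the gas phase, each side as the set optimised it, each molecule on its own. The set assigned the saddle point to this reaction with a trained classifier, and it reports no path followed from it at a DFT level.

I read the structures. One reactant is a three-membered ring that holds C8, C4 and an oxygen. C8 also bears a methoxy group and the hydroxyl group made of O1 and H1. The other reactant is a carbonyl compound, C9 doubly bonded to O3. The product is an open chain with a carbonyl group at C8.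

Which bonds change? I compare the drawings. C4-C9 forms. O3-H1 forms. C4-C8 breaks, so the small ring is gone in the product. O1-H1 breaks. C8-O1 rises to a double bond. C9-O3 drops to a single bond.

What shape does the transition state have? I count the reacting atoms: C8, O1, H1, O3, C9, C4. They form a ring of six atoms.

How is H1 shared between its two oxygens at the saddle point? The optimised structure has O1-H1 measuring 1.10 Å at the transition state and O3-H1 measuring 1.34 Å. On the shares of change: O1-H1 has made 37% of its change in bond order, and O3-H1 has made 37% of its change in bond order. I take the comparison as the calculation states it: at the transition state, O1-H1 and O3-H1 are about equally far along.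

How high is the climb? The computed energies give a 22.3 kcal/mol barrier above the separate reactants. What does the product side look like? The calculation finds a -56.6 kcal/mol reaction energy. For the way back I note a 78.8 kcal/mol reverse barrier above the product.

The answer: a barrier of 22.3 kcal/mol above the separate reactants at B3LYP-D3/TZVP; O1-H1 and O3-H1 equally far along at the transition state.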